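In `C[CH:2](C)[C@H:1](N)[C@@H:5](O)[C:7](=O)O>>N/[CH:1]=[CH:5]/O.C[CH:2](C)[C:7](=O)O` the bond C2-C7 has to be made and the bonds C5-C7 and C1-C2 have to be broken, but what does that do to the molecule, and how do I read the barrier of such a step?

A class here gathers steps in which the same bonds change; in this step a carbon-carbon bond forms, two carbon-carbon bonds break and a carbon-carbon single bond becomes a double bond; its fellow members are steps that start from one molecule, from two public data sets, recomputed here. The class takes in which changing bonds share an atom and leaves out all else in a structure; in size the members go up to 10 non-hydrogen atoms.

Take the reactant along its chain. It is a single open-chain molecule, a carboxylic acid with a branched backbone, and it carries no formal charge. C7 is the acid carbon, with the carbonyl oxygen and the hydroxyl oxygen of the carboxylic acid group, and its one bond to carbon runs to C5. C5 bears a hydroxyl group and one hydrogen and is joined to C1. C1 bears an amino group and one hydrogen and is joined to C2. C2 bears two methyl groups and one hydrogen. C1 and C5 are both drawn as stereocentres.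

In the step, C2-C7 forms, C5-C7 breaks, C1-C2 breaks, and C5-C1 rises to a double bond. At the saddle point the reacting atoms C1, C2, C7 and C5 form a ring of four atoms. Two molecules stand on the product side. In one, the new double bond joins C1 and C5, with the amino group on C1 and the hydroxyl group on C5 drawn trans across it. In the other, the new bond joins C2 to the carboxylic acid group, and C2 now bears that group, two methyl groups and one hydrogen.

The two barriers are taken from the minimum at the reactant end of the path; one level serves throughout, B3LYP-D3(BJ)/def2-SVP, for geometries and harmonic frequencies too; free energies are for an ideal gas at 1 atm, 298.15 K; in this class one molecule passes through the saddle point. Zero-point energy, thermal enthalpy and entropy all change on the way up; the first two changes, and minus the temperature times the third, make the electronic barrier a free energy of activation. A correction of -2.1 kcal/mol leads from this step's barrier of 76.2 kcal/mol in electronic energy to 74.1 kcal/mol in free energy. -2.1 kcal/mol is the median correction over 406 of the class's steps, and -3.5 kcal/mol to -1.0 kcal/mol holds four in five of them; the step told here lies inside that range. On a further step of the class take 2.1 kcal/mol off the electronic barrier and keep a margin of 1.4 kcal/mol: that held in at least four of five counted steps. Checked on this step itself: 74.1 kcal/mol from the rule, 74.1 kcal/mol from the calculation, a distance of 0.0 kcal/mol, inside the margin.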